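What does this thiosulfinate step do to its atoms, and what can I carry over to a further step of its class?

Let us begin with the groups on the reacting atoms, as drawn in `CC(=O)OC[CH2:8][S:9][S@@:1](C)=[O:5]>>CC(=O)OC[CH:8]=[S:9].C[S:1][OH:5]`. C8 bears H8, one further hydrogen and a methylene group that links it to the oxygen of an ester group. S9 joins C8 to S1. S1 carries a methyl group and O5, which is drawn doubly bonded to it, and the drawing marks S1 as a stereocentre.

The step drawn here, read from left to right, is a syn elimination of a thiosulfinate over five centres, giving a thiocarbonyl compound and a sulfenic acid.

The left side holds one molecule, the thiosulfinate. The right side holds two. One is the thiocarbonyl compound, with one hydrogen and the ester-bearing methylene group on C8, and with S9 as a terminal sulfur. The other is the sulfenic acid, a short chain of a methyl group, S1, O5 and H8, and S1 has no stereocentre mark there. H8-O5 is the new bond. H8-C8 breaks, and S9-S1 breaks. H8 passes from C8 to O5. C8-S9 rises to a double bond, and S1-O5 drops to a single bond. The atoms C8, H8, O5, S1 and S9 form the ring of five atoms at the transition state.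

The energies are electronic, in the gas phase; one set of geometries, optimised at B3LYP-D3(BJ)/def2-SVP, serves both levels; reaction energies are differences between the separate, relaxed molecules of the two sides. This step's reaction energy is 13.2 kcal/mol at B3LYP/def2-SVP and 20.4 kcal/mol at B3LYP-D3(BJ)/def2-SVP; that is a shift of +7.2 kcal/mol. Among the 96 steps counted for this class, shifts run from +6.2 kcal/mol to +8.9 kcal/mol in eight cases of ten, with a median of +7.7 kcal/mol; this step, one of those counted, lies inside that span. As to a further step of the class, the class's rule gives that step's reaction energy at B3LYP-D3(BJ)/def2-SVP as the one at B3LYP/def2-SVP plus 7.7 kcal/mol, give or take 1.5 kcal/mol (how far that span reaches from its median); that margin is on the change of level alone. This step by the rule: 13.2 kcal/mol plus 7.7 kcal/mol comes to 20.9 kcal/mol, where B3LYP-D3(BJ)/def2-SVP gives 20.4 kcal/mol, a gap of 0.5 kcal/mol, inside the margin; the rule aside, 7.2 kcal/mol separates the value at B3LYP/def2-SVP from the value at B3LYP-D3(BJ)/def2-SVP.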